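The bonds to make in `CC(C)C/[C:2](C)=[S+:8]/[O-:6].FC(F)(F)[C:5]#[CH:3]>>CC(C)C[C@@:2]1(C)[S:8][O:6][CH:3]=[C:5]1C(F)(F)F` are C2-C5 and O6-C3. No bond breaks outright. C2-S8 drops to a single bond, and C5-C3 drops from a triple to a double bond. S8-O6 is drawn as a single bond on both sides of the arrow, with a formal plus charge on S8 and a formal minus charge on O6 on the left and neither charge on the right. The step drawn here, read from left to right, is a 1,3-dipolar cycloaddition of a sulfine (a thiocarbonyl oxide) to an alkyne. On the left, C2 carries a methyl group and an isobutyl group, and the alkyne has a hydrogen on C3 and the trifluoromethyl group on C5. The new ring as drawn has five atoms: C2, S8, O6, C3 and C5. It keeps a double bond between C3 and C5.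

Anyone planning this reaction wants a figure for its barrier, and that raises questions. How high does the saddle point stand? Does that figure depend on the method used for the energy? How far does it move with a solvent around the molecules? And where does the step end up?

Before any figure, the terms have to be fixed: unless something else is named, an energy here is an electronic energy at ωB97M-V/def2-TZVP on geometries from B3LYP-D3(BJ)/def2-SVP in the gas phase, and a barrier is counted from the separated molecules. For this pair of molecules, the calculation arrives at a barrier in electronic energy above the separated molecules at ωB97M-V/def2-TZVP//B3LYP-D3(BJ)/def2-SVP in the gas phase that comes to 19.1 kcal/mol.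

That is one number for one saddle point. Now hold the structures still and change only the method used for the energy. On the geometries optimised at B3LYP-D3(BJ)/def2-SVP, the saddle point's and those of the minima on both sides, the barrier in electronic energy above the separated molecules in the gas phase comes to 8.2 kcal/mol at B3LYP-D3(BJ)/def2-SVP, 8.0 kcal/mol at B3LYP-D3(BJ)/6-31G(d), 11.0 kcal/mol at M06-2X/6-31G(d), 19.9 kcal/mol at M06-2X/def2-TZVP and 19.1 kcal/mol at ωB97M-V/def2-TZVP. I take the method that produced the geometries as my yardstick, and each comparison starts from it. Going from B3LYP-D3(BJ)/def2-SVP to B3LYP-D3(BJ)/6-31G(d)//B3LYP-D3(BJ)/def2-SVP, in electronic energy in the gas phase, moves the barrier, counted from the separated molecules, by 0.2 kcal/mol, which counts as about the same. With a different functional on that basis set, going from B3LYP-D3(BJ)/def2-SVP to M06-2X/6-31G(d)//B3LYP-D3(BJ)/def2-SVP, in electronic energy in the gas phase, raises the barrier, counted from the separated molecules, by 2.7 kcal/mol. Keeping that functional and changing the basis set, going from B3LYP-D3(BJ)/def2-SVP to M06-2X/def2-TZVP//B3LYP-D3(BJ)/def2-SVP, in electronic energy in the gas phase, raises the barrier, counted from the separated molecules, by 11.6 kcal/mol.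

Last comes a solvent around the molecules, treated as a continuum in two ways for each of two solvents. Going from the gas phase to a conductor-like polarizable continuum model of acetonitrile at B3LYP-D3(BJ)/def2-SVP, in electronic energy, raises the barrier, counted from the separated molecules, by 3.9 kcal/mol. With the second model for that solvent, going from the gas phase to the SMD (solvation model based on density) continuum model of acetonitrile at B3LYP-D3(BJ)/def2-SVP, in electronic energy, raises the barrier, counted from the separated molecules, by 3.1 kcal/mol. Changing the solvent, going from the gas phase to a conductor-like polarizable continuum model of toluene at B3LYP-D3(BJ)/def2-SVP, in electronic energy, raises the barrier, counted from the separated molecules, by 2.0 kcal/mol. With its second model, going from the gas phase to the SMD (solvation model based on density) continuum model of toluene at B3LYP-D3(BJ)/def2-SVP, in electronic energy, raises the barrier, counted from the separated molecules, by 1.8 kcal/mol.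

What remains is where the step leads, the closed ring `CC(C)C[C@@]1(C)SOC=C1C(F)(F)F`. The step has a reaction energy of -57.1 kcal/mol in electronic energy between the minima at the two ends of the path at B3LYP-D3(BJ)/def2-SVP in the gas phase. The calculation finds a reaction energy of -47.9 kcal/mol in electronic energy between the minima at the two ends of the path at ωB97M-V/def2-TZVP//B3LYP-D3(BJ)/def2-SVP in the gas phase.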